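The forecaster could see the two structures, the bonds that change, and what was asked. It could see no energy, no length and no bond order from the calculation. The reactant is `[N:4]1=[CH:8][O:2][C@@H:3]2[CH2:1][C@H:7]12`, the product `[N:4](/[CH:8]=[O:2])=[CH:7]/[CH:3]=[CH2:1]`.

What do the drawings alone tell? C1, C3 and C7 make a three-membered ring. It shares its C3 and C7 edge with a five-membered ring that also holds O2, C8 and N4. In the step C1-C7 breaks and C3-O2 breaks. C1-C3 rises to a double bond, and O2-C8 rises to a double bond. C8-N4 drops to a single bond, while N4-C7 rises to a double bond. The product is an open chain with a formyl group on nitrogen. The six reacting atoms form a ring at the transition state.

How high did the forecaster expect the barrier to be? The forecaster reasoned that opening both rings and making a conjugated chain with a carbonyl group would give a large driving force. It reasoned that this should keep the climb within reach of a pericyclic fragmentation. The forecaster thought that a ring carbon-carbon bond would still cost something to break, and that the carbonyl group would be complete only toward the end. It expected the growing carbonyl group and the nitrogen lone pair to help the carbon-oxygen cleavage.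

What lengths did it expect for the two breaking bonds? The forecaster judged the carbon-carbon bond of the small ring to be the weaker of the two. It expected that bond to be stretched further at the transition state than the carbon-oxygen bond.

Where on the path did it expect the transition state? The forecaster pictured both bonds as substantially but incompletely broken, so it guessed a position about midway.

Now the geometry. In the reactant the calculation gives C1-C7 at 1.51 Å at the reactant end of the path and C3-O2 at 1.42 Å. At the saddle point it gives C1-C7 at 2.08 Å and C3-O2 at 1.80 Å at the transition state. As for the course of the step, the path runs in one stage.

How far have the bonds changed there? A word on definitions is needed here: charges are IAO charges and bond orders are Wiberg bond orders in the IAO basis, at B3LYP-D3(BJ)/def2-SVP. The calculation finds C1-C7 with a bond order of 0.45 at the transition state and C3-O2 with a bond order of 0.51. Among the other four bonds of the reacting ring it finds C1-C3 with a bond order of 1.31, O2-C8 with a bond order of 1.43 and C8-N4 with a bond order of 1.42. The remaining one appears as N4-C7 with a bond order of 1.33. For the breaking pair, on average the two breaking bonds stand at 50% of their change in bond order.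

How high is the climb? The convention comes with the question: what follows is electronic energy at ωB97M-V/def2-TZVP on geometries from B3LYP-D3(BJ)/def2-SVP in the gas phase wherever nothing else is named, with each barrier counted from the minimum at the reactant end of the path. The calculation gives a 48.7 kcal/mol barrier in electronic energy above the minimum at the reactant end of the path at ωB97M-V/def2-TZVP//B3LYP-D3(BJ)/def2-SVP in the gas phase. From end to end it gives a reaction energy of -0.3 kcal/mol in electronic energy between the minima at the two ends of the path at ωB97M-V/def2-TZVP//B3LYP-D3(BJ)/def2-SVP in the gas phase. At this level and between these minima, the driving force is smaller than the forecaster expected.

The guesses can now be taken one at a time. On the carbon-carbon distance, the blind forecast of 2.10 Å for C1-C7 at the transition state came out 0.02 Å too long, which counts as a hit. On the carbon-oxygen distance, the forecast of 1.90 Å for C3-O2 came out 0.10 Å too long, which counts as a hit. On the place of the saddle point, the blind forecast that the transition state would be central holds: the transition state is central. On the energy, the blind forecast of 29.0 kcal/mol for the barrier in electronic energy above the minimum at the reactant end of the path at ωB97M-V/def2-TZVP//B3LYP-D3(BJ)/def2-SVP in the gas phase came out 19.7 kcal/mol too low.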